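`C[C:3](=O)[O:9]/[CH:6]=[N:4]/c1ccccc1>>C[C:3](=O)[N:4](c1ccccc1)[CH:6]=[O:9]`

`CC(C)/[N:4]=[CH:6]/[O:9][C:3](C)=O>>CC(C)[N:4]([C:3](C)=O)[CH:6]=[O:9]`

One class holds both reactions shown: taken from left to right as drawn, either one is a Mumm rearrangement.

Swap one group on N4 and one reaction turns into the other: the phenyl member carries a phenyl ring there, the isopropyl member an isopropyl group. On the left-hand side of each reaction stands an acetyl group whose carbonyl carbon C3 is tied through O9 to the CH carbon C6, and C6 is double-bonded to N4. So the acetyl group sits on oxygen, and N4 has two bonds to C6 and one to the swapped group. On the right-hand side the acetyl group sits on nitrogen: N4 carries C3, C6 and the swapped group, each by a single bond, and C6 with O9 makes a formyl group. Read across the arrow, N4-C3 is the new bond and O9-C3 is lost, in both members alike. Of the bonds at C6, C6-O9 rises to a double bond and C6-N4 drops to a single bond. The swapped group is bonded directly to N4 on both sides of the arrow, so it stands on an atom whose bonds change. It is one atom away from C6 on both sides, and one atom away from C3 on the right-hand side alone.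

Neither the kind of energy nor the level changes: each number is an electronic reaction energy at B3LYP-D3(BJ)/def2-SVP; the same structures, those optimised in the gas phase, are used in both media; reaction energies are ranked with their signs, the more negative being the lower, and not ranked at 1.0 kcal/mol or less apart; for both members the reaction energy is taken between the reactant and the product, each at its lowest located minimum, right-hand side less left-hand side.

The reaction energies in the gas phase are -17.5 kcal/mol (the phenyl member) and -16.6 kcal/mol (the isopropyl member): too close to call, the difference being 0.9 kcal/mol.

Taken in a conductor-like polarizable continuum model of acetonitrile, the reaction energy is -19.4 kcal/mol in the phenyl member's case and -17.5 kcal/mol in the isopropyl member's, so that the phenyl member lies 1.9 kcal/mol lower.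

The difference, the isopropyl member's reaction energy less the phenyl member's, is itself a reaction energy: that of a formal exchange, the isopropyl member's reaction run forwards and the phenyl member's run backwards.

On going from the gas phase to the conductor-like model of acetonitrile the reaction energy of the phenyl member shifts by -1.9 kcal/mol, the one of the isopropyl member by -0.9 kcal/mol; that takes the difference from +0.9 kcal/mol to +1.9 kcal/mol: a change of 1.0 kcal/mol.

The count for this class covers 136 pairs built from 109 reactions: the median shift of a reaction energy is 0.9 kcal/mol in size, the median change of a difference 0.7 kcal/mol; eight in ten differences change by 1.2 kcal/mol or less; of 96 pairs with a lower member in the gas phase, that member is still the lower in the conductor-like model of acetonitrile in 92, the other one in none, and the call is too close in 4; the pairs counted for the class include this pair.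

Given a further pair from this class, the difference in the conductor-like model of acetonitrile can be put equal to the one in the gas phase, a rule that is off by 1.2 kcal/mol or less eight times out of ten; the ranking is kept in 92 of 96 ranked pairs; single reaction energies are shifted more, but less than twice as much: 0.9 kcal/mol against 0.7 kcal/mol in the median; what is measured is the change of medium, not the error of the continuum model.

For this pair the rule is off by 1.0 kcal/mol, a miss within the 1.2 kcal/mol that covers eight pairs in ten; the call is too close in the gas phase; in the conductor-like model of acetonitrile the lower reaction energy belongs to the phenyl member.

How often such an estimate holds was counted on some computed cases of the class; for further cases it may hold less often.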